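`CC(=O)[CH:4]=[N+:3]=[N-:7].CS(=O)(=O)/[CH:1]=[CH:2]/C`

The bonds of this step change within a ring of five atoms: C4, N3 and N7 of the diazo compound `CC(=O)[CH:4]=[N+:3]=[N-:7]`, and C1 and C2 of the alkene `CS(=O)(=O)/[CH:1]=[CH:2]/C`. C4 carries the acetyl group, N3 is drawn with the positive charge and N7 with the negative one. In the alkene, C1 bears the methylsulfonyl group and C2 a methyl group. Two new bonds close the ring: C4-C2 forms and N7-C1 forms. In the same step C4-N3 drops to a single bond and C2-C1 drops to a single bond, and the product `CC(=O)[C@H:4]1[N:3]=[N:7][C@H:1](S(C)(=O)=O)[C@H:2]1C` is a ring in which both carbon atoms of the former alkene and C4 each hold one hydrogen. In the transition state the acetyl carbonyl group is s-cis to the C4-N3 bond.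

The structures tell which bonds must change. They leave open how high the saddle point lies, and a second matter that a review has to keep apart from the first: how does the quoted height depend on the level at which the energy is evaluated, when the geometries stay fixed? A barrier is a number only within a stated convention, and here barriers are counted from the separated molecules; unless something else is named they are given in electronic energy, in the gas phase, at ωB97M-V/def2-TZVP//B3LYP-D3(BJ)/def2-SVP.

Within that convention the cycloaddition has a barrier in electronic energy above the separated molecules at ωB97M-V/def2-TZVP//B3LYP-D3(BJ)/def2-SVP in the gas phase that comes to 18.2 kcal/mol. This is one of five values available for the same saddle point. Set side by side, keeping the structures of the saddle point and of the minima on both sides as B3LYP-D3(BJ)/def2-SVP gave them, the barrier in electronic energy above the separated molecules in the gas phase is 12.5 kcal/mol at B3LYP-D3(BJ)/def2-SVP, 16.0 kcal/mol at M06-2X/6-311+G(d,p), 16.1 kcal/mol at PBE0-D3(BJ)/def2-TZVP, 16.5 kcal/mol at ωB97X-D/def2-SVP and 18.2 kcal/mol at ωB97M-V/def2-TZVP.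

The remaining comparisons take the level of the geometry optimisation as their reference. For the first of the single-point levels, set against B3LYP-D3(BJ)/def2-SVP, M06-2X/6-311+G(d,p)//B3LYP-D3(BJ)/def2-SVP raises the barrier, counted from the separated molecules, by 3.4 kcal/mol, both in electronic energy in the gas phase. For the second, set against B3LYP-D3(BJ)/def2-SVP, PBE0-D3(BJ)/def2-TZVP//B3LYP-D3(BJ)/def2-SVP raises the barrier, counted from the separated molecules, by 3.5 kcal/mol, both in electronic energy in the gas phase. Finally, set against B3LYP-D3(BJ)/def2-SVP, ωB97X-D/def2-SVP//B3LYP-D3(BJ)/def2-SVP raises the barrier, counted from the separated molecules, by 3.9 kcal/mol, both in electronic energy in the gas phase.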